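The two molecules are small and their reacting atoms carry plain groups. In `[O:3]=[CH:4][OH:5]`, C4 bears one hydrogen, the doubly bonded O3 and the hydroxyl oxygen O5. In `N=[C:6](N)[NH2:8]`, C6 is bonded to three nitrogens: an imine nitrogen, an amino group that stays where it is, and the amino nitrogen N8. The product `[H]/N=[C:6](/N)[O:3][CH:4]([OH:5])[NH2:8]` has N8 on C4 and O3 on C6. Reading the two sides against each other, N8-C4 forms, C6-O3 forms, and C6-N8 breaks, while C4-O3 drops to a single bond. The amino group thus passes from C6 to C4, and the carbonyl oxygen takes its place on C6. At the saddle point, C4, O3, C6 and N8 make up a four-membered ring of reacting atoms; O5 stands outside that ring, attached to C4.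

The structures of this step come from one optimisation, and every other level enters as a single point on them. How high does the saddle point stand above the two free molecules? How does that height differ from one level to another? As a convention for what comes next, barriers are counted from the separated molecules; unless something else is named they are given in electronic energy, in the gas phase, at B3LYP-D3(BJ)/def2-SVP.

The shifts are taken up ahead of the absolute values. For the dispersion term, the calculation finds that at B3LYP-D3(BJ)/def2-SVP, in electronic energy, the D3(BJ) dispersion term lowers the barrier, counted from the separated molecules, by 4.6 kcal/mol. Turning to the other functional and basis set, set against B3LYP-D3(BJ)/def2-SVP, M06-2X/def2-TZVP//B3LYP-D3(BJ)/def2-SVP raises the barrier, counted from the separated molecules, by 2.9 kcal/mol, both in electronic energy in the gas phase.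

The barriers themselves can then be set side by side: keeping the structures of the saddle point and of the minima on both sides as B3LYP-D3(BJ)/def2-SVP gave them, the barrier in electronic energy above the separated molecules in the gas phase is 47.6 kcal/mol at B3LYP-D3(BJ)/def2-SVP, 52.2 kcal/mol at B3LYP/def2-SVP and 50.4 kcal/mol at M06-2X/def2-TZVP.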